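Seeing `CCON` beside `N/C=C\N`, the forecaster pictured a ring of four heavy atoms at the saddle point. The bonds that change can be read off `C[CH2:2][O:7]N.N/[CH:4]=[CH:6]\N>>C[CH2:2][CH:4](N)[CH:6](N)[O:7]N`. C2-O7 breaks. C2-C4 forms and O7-C6 forms. The product is the single molecule `CCC(N)C(N)ON`.

What has to be known to put a height on such a step? The forecaster reasoned that an exchange of a single bond against a double bond within four atoms should be costly, because the orbital phases of the bonds being made and unmade could not all be matched at once. It thought that the two amino groups on the double bond should soften this, so that C4 could attack C2 as a nucleophile. It reasoned that positive charge emerging on C6 would be steadied by the amino group there, which should help O7 to attach. The forecaster judged the oxygen a reasonable leaving atom, since the nitrogen next to it could take up some of the departing electron density. The forecaster argued that a displacement from the front side at a primary carbon should nevertheless keep the cost up, and that the loss of conjugation in the diamine would add to it.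

And the geometry? The forecaster expected the breaking bond to be stretched beyond a normal carbon-oxygen distance. It expected the new carbon-oxygen contact to be somewhat tighter than that, because a C6 of cationic character should attract the oxygen. The forecaster thought that bond making and bond breaking would be about equally advanced, so the transition state should be central.

Now the calculation, beginning with the distances in the ring. The saddle point shows 2.26 Å for C2-C4 and 2.18 Å for O7-C6 and 2.15 Å for C2-O7 at the transition state. How far has each bond changed there? One convention has to be named for that question: the charges are IAO charges and the bond orders are of Wiberg's kind, in the IAO basis, at B3LYP-D3(BJ)/def2-SVP on the data set's geometries. On the breaking bond: C2-O7 has made 60% of its change in bond order at the transition state. On the two forming bonds: C2-C4 has made 42% of its change in bond order, and O7-C6 has made 26% of its change in bond order. By this measure bond breaking is ahead of bond making, where the forecaster had expected the two to be about equally advanced. The calculation also gives a C6-C4 bond order of 1.38. For the three bonds as a group: on average the three forming and breaking bonds stand at 43% of their change in bond order.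

How high does the saddle point stand? A convention is needed for the energies too: energies are given in electronic energy at B3LYP-D3/TZVP in the gas phase, unless something else is named, and a barrier is counted from the separate reactants, each as the data set optimised it on its own. The energies are the RGD1 data set's own, at B3LYP-D3/TZVP; the set assigned the saddle point to this reaction with a trained classifier and reports no path followed from it at a DFT level; bond orders and charges are ours, at B3LYP-D3(BJ)/def2-SVP on the data set's geometries. The calculation gives a barrier in electronic energy at B3LYP-D3/TZVP in the gas phase (above the separate reactants, each as the data set optimised it on its own) that comes to 63.4 kcal/mol. For the two sides it gives a reaction energy of -22.1 kcal/mol in electronic energy at B3LYP-D3/TZVP in the gas phase (between the molecules of the two sides, each as the data set optimised it on its own). The way back has an 85.4 kcal/mol reverse barrier in electronic energy at B3LYP-D3/TZVP in the gas phase (above the product as the data set optimised it on its own).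

What became of each item? On the barrier: the blind forecast of 45.0 kcal/mol for the barrier in electronic energy at B3LYP-D3/TZVP in the gas phase (above the separate reactants, each as the data set optimised it on its own) came out 18.4 kcal/mol too low. On the breaking bond: the blind forecast of 2.05 Å for C2-O7 at the transition state came out 0.10 Å too short, which counts as a hit. On the new carbon-oxygen contact: the forecast of 1.95 Å for O7-C6 came out 0.23 Å too short. On the position of the saddle point: the blind forecast that the transition state would be central holds: the transition state is central. A second calculation, at the more reliable ωB97M-V/def2-TZVP//B3LYP-D3(BJ)/def2-SVP and with each molecule at its lowest located minimum, gives this step a forward barrier of 75.5 kcal/mol.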